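The 4-cyanophenyl member is drawn as `C[Se@@:9](=[O:6])[CH2:7][CH2:2]c1ccc(C#N)cc1>>C[Se:9][OH:6].N#Cc1ccc([CH:2]=[CH2:7])cc1`, the 3-furyl member as `C[Se@@:9](=[O:6])[CH2:7][CH2:2]c1ccoc1>>C[Se:9][OH:6].c1cc([CH:2]=[CH2:7])co1`. One class holds both reactions shown: taken from left to right as drawn, either one is a selenoxide syn elimination.

In both reactions one molecule stands on the left-hand side and two on the right-hand side. On the left, Se9 bears a methyl group, a doubly bonded O6 and the methylene carbon C7; C7 is joined to C2, and C2 carries H2. On the right stand two separate molecules: a selenium compound, in which Se9 bears the methyl group and O6 and the former H2 sits on O6, and an alkene built on C2 and C7. The H2-O6 bond is new. The H2-C2 and C7-Se9 bonds are gone, Se9-O6 drops to a single bond, and C2-C7 rises to a double bond. The one changed group is the substituent on C2: a 4-cyanophenyl group in the 4-cyanophenyl member, a 3-furyl group in the 3-furyl member. On each side this group sits directly on C2, an atom whose bonds change, and next to C7. The 4-cyanophenyl group has a six-membered carbon ring. Its cyano group stands on the ring carbon opposite the point of attachment, further off from the reacting atoms. The 3-furyl group has a five-membered ring with one oxygen atom, attached through a ring carbon that is not bonded to that oxygen.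

The four reaction energies are electronic energies, computed for the gas phase; the four numbers rest on the structures optimised at B3LYP-D3(BJ)/def2-SVP; both reaction energies are defined alike: the difference between the separate, relaxed molecules of the two sides, with the left-hand side subtracted; lower means further towards the negative; at 1.0 kcal/mol or less apart, two reaction energies are too close to call. At B3LYP-D3(BJ)/def2-SVP, 2.6 kcal/mol is computed as the reaction energy of the 4-cyanophenyl member, 0.8 kcal/mol as that of the 3-furyl member, so that the 3-furyl member lies 1.8 kcal/mol lower. The reaction energies at B3LYP-D3(BJ)/def2-TZVP are 2.0 kcal/mol (the 4-cyanophenyl member) and 0.4 kcal/mol (the 3-furyl member); the difference comes to 1.6 kcal/mol, and the lower value belongs to the 3-furyl member. On paper, the 3-furyl member's reaction forwards and the 4-cyanophenyl member's backwards add up to an exchange, whose energy is the 3-furyl member's reaction energy less the 4-cyanophenyl member's. Between B3LYP-D3(BJ)/def2-SVP and B3LYP-D3(BJ)/def2-TZVP the shifts in reaction energy are -0.6 kcal/mol for the 4-cyanophenyl member, -0.4 kcal/mol for the 3-furyl member: the difference goes from -1.8 kcal/mol to -1.6 kcal/mol, a change of 0.2 kcal/mol. The count for this class covers 62 pairs built from 64 reactions: one reaction energy shifts by 0.4 kcal/mol and a pair's difference by 0.3 kcal/mol (median sizes); in eight pairs out of ten the difference changes by 0.8 kcal/mol at most; a lower member can be named at B3LYP-D3(BJ)/def2-SVP in 46 pairs: at B3LYP-D3(BJ)/def2-TZVP the same member is lower in 43, the other in none, and the call is too close in 3; this pair was itself counted. For one more pair from the class, take the difference as it stands at B3LYP-D3(BJ)/def2-SVP and use that value at B3LYP-D3(BJ)/def2-TZVP: eight pairs out of ten stay within 0.8 kcal/mol; the ranking is kept in 43 of 46 ranked pairs; one reaction energy alone shifts by 0.4 kcal/mol in the median, more than the 0.3 kcal/mol of a difference but short of double; what is measured is the change of level, not the error of either level. This pair: a change of 0.2 kcal/mol in the difference, within the 0.8 kcal/mol that covers eight pairs in ten; at B3LYP-D3(BJ)/def2-SVP as at B3LYP-D3(BJ)/def2-TZVP, the lower reaction energy belongs to the 3-furyl member.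

How often such an estimate holds was counted on some computed cases of the class; for further cases it may hold less often.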